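Start with what sits on the reacting atoms. In `O=Cc1ccc([C:7]#[N+:8][S-:5])cc1` the chain runs C7, N8, S5. C7 carries a benzene ring with an aldehyde group para to it. Nothing but N8 is bonded to S5. Formally N8 is positive and S5 is negative. In propene, `C[CH:6]=[CH2:1]`, the double bond joins C6 and C1. C6 carries the methyl group, and C1 is a bare methylene end.

The two ends of the chain, C7 and S5, have to bond to the two alkene carbons. Two bonds form on each path, and there are two ways to pair the atoms. On the substituted carbon at carbon path, `O=Cc1ccc([C:7]#[N+:8][S-:5])cc1.C[CH:6]=[CH2:1]>>C[C@@H:6]1[C:7](c2ccc(C=O)cc2)=[N:8][S:5][CH2:1]1`, the new bonds are C7-C6 and S5-C1, and the product is `C[C@H]1CSN=C1c1ccc(C=O)cc1`. On the substituted carbon at sulfur path, `O=Cc1ccc([C:7]#[N+:8][S-:5])cc1.C[CH:6]=[CH2:1]>>C[C@H:6]1[S:5][N:8]=[C:7](c2ccc(C=O)cc2)[CH2:1]1`, the new bonds are C7-C1 and S5-C6, and the product is `C[C@@H:6]1[CH2:1][C:7](c2ccc(C=O)cc2)=[N:8][S:5]1`. Both drawn products hold a five-membered ring with one sulfur, one nitrogen and three carbons. In both, C6-C1 drops to a single bond and C7-N8 drops from a triple to a double bond. The aryl ring and its aldehyde group stay as drawn on both sides. The fork is therefore purely a matter of where the methyl-bearing carbon ends up.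

What would one expect from the structures alone? The forecaster reasoned that the aldehyde-bearing ring would make the dipole electron-poor. It expected the main orbital interaction to be the dipole's empty orbital with the filled pi orbital of propene. That empty orbital should be concentrated on C7, and the filled orbital should be larger on C1. The methyl group was thought to push density toward C1. Matching the large coefficients would pair C7 with C1 and put C6 on S5. The forecaster argued that the carbon-carbon bond would form earlier and run shorter than the carbon-sulfur bond. It reasoned that a methyl group next to the aryl-bearing C7 would cost repulsion at that short bond. It thought that bare, soft sulfur would tolerate a neighbouring methyl easily. The forecaster expected that the substituted carbon at sulfur path would have the lower barrier. The forecaster judged that the other path would lie clearly above it, and it guessed a size for that gap.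

Convention for everything below: barriers are counted from the separated molecules; unless something else is named they are given in electronic energy, in the gas phase, at ωB97M-V/def2-TZVP//B3LYP-D3(BJ)/def2-SVP.

Now the two barriers. The blind forecast that the substituted carbon at sulfur path would have the lower barrier holds: the barrier in electronic energy above the separated molecules at ωB97M-V/def2-TZVP//B3LYP-D3(BJ)/def2-SVP in the gas phase on the substituted carbon at carbon path, 10.2 kcal/mol, is higher than that on the substituted carbon at sulfur path, 9.0 kcal/mol.

The blind forecast of 2.5 kcal/mol for the gap by which the substituted carbon at sulfur path would lie below the other, both barriers taken in electronic energy above the separated molecules at ωB97M-V/def2-TZVP//B3LYP-D3(BJ)/def2-SVP in the gas phase, came out 1.3 kcal/mol too large, which counts as a hit.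

Written out from the calculation alone, the barrier in electronic energy above the separated molecules at ωB97M-V/def2-TZVP//B3LYP-D3(BJ)/def2-SVP in the gas phase of the substituted carbon at carbon path lies 1.2 kcal/mol above that of the substituted carbon at sulfur path. The substituted carbon at sulfur path is favoured over the substituted carbon at carbon path, of the paths computed.

Next question: how far have the new bonds come at each saddle point? For reference, bond orders are Wiberg bond orders in the IAO basis, at B3LYP-D3(BJ)/def2-SVP.

Take the substituted carbon at carbon path, where C7 meets C6 and S5 meets C1. There C7-C6 has made 28% of its change in bond order at the transition state of the substituted carbon at carbon path, and S5-C1 has made 27% of its change in bond order.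

Now the swapped pairing, the substituted carbon at sulfur path. Here C7-C1 has made 28% of its change in bond order at the transition state of the substituted carbon at sulfur path, and S5-C6 has made 23% of its change in bond order.

Side by side, the mean share of their change in bond order that the two forming bonds have made at the transition state of the substituted carbon at sulfur path, 26%, and that at the transition state of the substituted carbon at carbon path, 27%, are about the same. Placing both saddle points along their paths, the transition state is early in both paths.

How evenly do the two forming bonds move on each path? The synchronicity at the transition state of the substituted carbon at carbon path, 0.97, is larger than that at the transition state of the substituted carbon at sulfur path, 0.90.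

Then the closed rings, the end point of each path. The reaction energy in electronic energy between the separate, relaxed molecules of the two sides at ωB97M-V/def2-TZVP//B3LYP-D3(BJ)/def2-SVP in the gas phase on the substituted carbon at sulfur path, -54.0 kcal/mol, and that on the substituted carbon at carbon path, -53.2 kcal/mol, are about the same.

Last, the pair of barriers once more, from the geometry calculations: the barrier in electronic energy above the separated molecules at B3LYP-D3(BJ)/def2-SVP in the gas phase on the substituted carbon at sulfur path, 4.5 kcal/mol, is lower than that on the substituted carbon at carbon path, 5.9 kcal/mol.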